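I start with the drawing, `C[C:7]#[N+:6][CH2-:8].C[C:1]#[C:5]c1ccc(C#N)cc1>>C[C:7]1=[N:6][CH2:8][C:5](c2ccc(C#N)cc2)=[C:1]1C`, and read off what sits on the reacting atoms. A methyl group sits on C7. C8 is a methylene end with a formal negative charge, and N6 stands between C7 and C8 with a formal positive charge. On the other molecule, a methyl group sits on C1 and a para-cyanophenyl group sits on C5.

The step drawn here, read from left to right, is a 1,3-dipolar cycloaddition of a nitrile ylide to an alkyne.

Partner A is `[CH2-:8][N+:6]#[C:7]C`, which bears N6, C7 and C8, and partner B is `C[C:1]#[C:5]c1ccc(C#N)cc1`, which bears C1 and C5.

Now I count the changes. Two bonds form: C7-C1 and C8-C5. No drawn bond breaks. C1-C5 and N6-C7 are each drawn triple on the left and double on the right. The product is a ring of five atoms. I commit to that reading and move on.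

Next comes what a forecaster expected from the structures alone. The forecaster reasoned that the para-cyanophenyl group on C5 would lower the acceptor orbital of the alkyne. It thought that this should make the alkyne a good partner for a nucleophilic dipole and keep the barrier in check. The forecaster argued that joining the carbanion end C8 to the aryl-bearing carbon C5 would be an electronic mismatch, and that this should push the barrier up somewhat, but the premise is probably mistaken, since the more nucleophilic end of a simple nitrile ylide is usually the nitrile carbon, here C7. The forecaster expected the ylide to bend at C7, and that bent carbon should sit close to the alkyne. It reasoned that C7-C1 would be the shorter bond and the one further along, while C8-C5 should be longer and lag.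

I turn to the saddle point. The optimised structure has a single imaginary frequency of 287i cm-1. The path has a single stage. The two forming bonds measure 2.31 Å for C7-C1 and 2.67 Å for C8-C5 at the transition state. The forecast of 2.15 Å for C7-C1 came out 0.16 Å too short. The forecast of 2.40 Å for C8-C5 came out 0.27 Å too short.

The bond orders are of Wiberg's kind, in the IAO basis and the charges are IAO charges, at B3LYP-D3(BJ)/def2-SVP. How far has each forming bond come? I read a C7-C1 bond order of 0.25 at the transition state and a C8-C5 bond order of 0.14. C7-C1 stands at 23% of its change in bond order, and C8-C5 stands at 14% of its change in bond order. Where on the path does that put me? This is an early transition state. On the relative progress of the two bonds, the blind forecast that C7-C1 would be further along than C8-C5 at the transition state has the numbers leaning in its favour: they put C7-C1 ahead, though not by enough on every measure for a firm call.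

Which partner gives electrons? Partner A has given up 0.19 e of charge at the transition state, and partner B has taken up 0.19 e of charge at the transition state. I check the frontier orbitals next. The gap from the HOMO of partner A to the LUMO of partner B at B3LYP-D3(BJ)/def2-SVP, 3.4 eV, is smaller than the gap from the HOMO of partner B to the LUMO of partner A at B3LYP-D3(BJ)/def2-SVP, 6.6 eV.

Now the height of the step. The level is ωB97M-V/def2-TZVP//B3LYP-D3(BJ)/def2-SVP in the gas phase and the energies are given in electronic energy, unless something else is named; a barrier is counted from the complex of the two partners. For this step the calculation gives a 13.0 kcal/mol barrier in electronic energy above the complex of the two partners at ωB97M-V/def2-TZVP//B3LYP-D3(BJ)/def2-SVP in the gas phase. The blind forecast of 10.0 kcal/mol for the barrier in electronic energy above the complex of the two partners at ωB97M-V/def2-TZVP//B3LYP-D3(BJ)/def2-SVP in the gas phase came out 3.0 kcal/mol too low.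

Where does the step end? The path closes with a reaction energy of -90.1 kcal/mol in electronic energy between the minima at the two ends of the path at ωB97M-V/def2-TZVP//B3LYP-D3(BJ)/def2-SVP in the gas phase.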